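The forecaster could see the drawn structures, the list of bonds that change, and the method to be used; it could see no energy, no length and no bond order. The starting material is `C=C(O)NC(=C)O`, labelled `C=[C:9]([OH:1])[NH:7][C:5](=C)O`. Two enol carbons, C9 and C5, hang on the same nitrogen N7, and each carries a hydroxyl group and a terminal methylene. In the step under study C5-O1 forms, N7-C5 breaks and C9-O1 breaks. What comes out is `C=[C:5](O)[OH:1]`, which has both hydroxyl groups on C5, and `C=[C:9]=[NH:7]`, which keeps C9 and N7. The four reacting atoms O1, C9, N7 and C5 have to close up into a ring of four atoms at the transition state.

The forecaster reasoned that such a four-membered arrangement would be costly, because bond making and bond breaking would have to happen on the same side of the ring. It also thought that the overlap between the oxygen lone pair and the carbon it attacks would be poor. The forecaster argued that the bond from C9 to its hydroxyl oxygen should be stiffened by conjugation with the neighbouring methylene and with the nitrogen lone pair. Against that, it reasoned that the lone pairs on oxygen and nitrogen could ease the electron flow, and it expected a barrier somewhat below that of a pure four-electron ring opening. The forecaster assumed that the two fragments should lie above the reactant in energy. It concluded that the transition state should look like the products, and it expected both breaking bonds to be clearly stretched there.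

Start with the geometry. In the optimised reactant one finds N7-C5 at 1.39 Å at the reactant end of the path and C9-O1 at 1.36 Å. At the saddle point the bond from nitrogen to the receiving carbon appears as N7-C5 at 1.96 Å at the transition state. For this distance, the forecast of 1.85 Å for N7-C5 came out 0.11 Å too short, which counts as a hit. The bond that holds the migrating hydroxyl group comes next, and the computed structure has C9-O1 at 1.53 Å. The forecast of 1.95 Å for C9-O1 came out 0.42 Å too long. The new bond stands as C5-O1 at 1.58 Å, against C5-O1 at 1.34 Å at the product end of the path.

How high is the climb? A word on conventions: unless something else is named, an energy here is an electronic energy at ωB97M-V/def2-TZVP on geometries from B3LYP-D3(BJ)/def2-SVP in the gas phase, and a barrier is counted from the minimum at the reactant end of the path. The calculation finds a barrier in electronic energy above the minimum at the reactant end of the path at ωB97M-V/def2-TZVP//B3LYP-D3(BJ)/def2-SVP in the gas phase that comes to 86.0 kcal/mol. On the height of the climb, the blind forecast of 48.0 kcal/mol for the barrier in electronic energy above the minimum at the reactant end of the path at ωB97M-V/def2-TZVP//B3LYP-D3(BJ)/def2-SVP in the gas phase came out 38.0 kcal/mol too low.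

What remains is how far along the bonds are at the top. To fix the terms, by bond order is meant the Wiberg bond order in the IAO basis, by charge the IAO charge, at B3LYP-D3(BJ)/def2-SVP. Bond by bond, N7-C5 has made 65% of its change in bond order at the transition state, and C5-O1 has made 61% of its change in bond order. For the hydroxyl group's old attachment, C9-O1 has made 33% of its change in bond order. Over all of them, on average the three forming and breaking bonds stand at 53% of their change in bond order. As to where the saddle point lies on the path, the blind forecast that the transition state would be late does not hold: the transition state is central.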